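The drawing to read is `COC(=O)CC[C@H:9]([CH3:8])[N+:4](C)(C)[O-:2]>>COC(=O)CC[CH:9]=[CH2:8].C[N:4](C)[OH:2]`. The step drawn here, read from left to right, is a Cope elimination. The reactant is an amine oxide. Its nitrogen N4 bears a formal positive charge and carries two methyl groups, the oxygen O2 with a formal negative charge, and the carbon C9. C9 is a stereocentre with one hydrogen; it also holds the methyl carbon C8 and a chain of two methylene groups that ends in a methyl ester. H8 is one of the three hydrogens on C8. In the step, H8 passes from C8 to O2: H8-C8 breaks and H8-O2 forms. C9-N4 breaks as well, and C8-C9 rises to a double bond. One product is a methyl ester with a terminal alkene made of C8 and C9, and C9 is no longer a stereocentre in it. The other product is dimethylhydroxylamine, in which O2 carries the former H8. Both products are neutral. Nothing was optimised in a solvent model: the gas-phase geometries are kept, and the energy in such a model is computed on them as they are; a barrier is counted from the reactant at its lowest located minimum; barriers are told in electronic energy, at B3LYP-D3(BJ)/def2-SVP. For this step a barrier of 19.6 kcal/mol in the gas phase stands beside one of 23.0 kcal/mol in a conductor-like polarizable continuum model of acetonitrile; that makes a shift of +3.4 kcal/mol. In the class as counted, 86 steps, a median shift of +4.5 kcal/mol is found, and a span of +2.5 kcal/mol to +5.6 kcal/mol for eight of ten; this step does not belong to those counted and lies within that span. If a further step of this class is in question, the barrier in the gas phase plus 4.5 kcal/mol serves as the estimate of the one in the conductor-like model of acetonitrile; that estimate has a margin of 2.0 kcal/mol, the span's greatest distance from the median; the margin is on the shift alone, not on how true the continuum model is. Taking this step as the case, 19.6 kcal/mol plus 4.5 kcal/mol is 24.1 kcal/mol; computed in the conductor-like model of acetonitrile, the barrier is 23.0 kcal/mol; the two lie 1.1 kcal/mol apart, inside the margin; the barrier in the gas phase, left as it is, lies 3.4 kcal/mol from the value computed in the conductor-like model of acetonitrile.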